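Exam question: what happens to the bonds in the step `[N-:1]=[N+:9]=[O:2].CC(C)O[CH:5]=[C:6](C)C>>CC(C)O[C@H:5]1[N:1]=[N:9][O:2][C:6]1(C)C`, and how high is its barrier?

Answer: O2-C6 and N1-C5 are the two bonds that form. C6-C5 drops to a single bond, and so does O2-N9. The link between N1 and N9 is drawn double on both sides of the arrow. C5, C6, O2, N9 and N1 end up in a ring of five atoms. As drawn, from left to right, this step is a 1,3-dipolar cycloaddition of nitrous oxide to an alkene. Partner A is `[N-:1]=[N+:9]=[O:2]`, which bears N1, O2 and N9, and partner B is `C[C:6](C)=[CH:5]OC(C)C`, which bears C5 and C6.

On partner B, C5 carries a hydrogen and an isopropoxy group, and C6 carries two methyl groups. On partner A, O2 and N1 are the two ends of the chain, with N9 in the middle. N1 has to reach C5, and O2 has to reach C6. How long are the forming bonds at the transition state? How far has each come? Which partner gives electrons? What does it cost to bend each partner into shape? How high is the climb, and where does the step end?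

The path has a single stage. The saddle point has O2-C6 at 2.11 Å and N1-C5 at 2.06 Å at the transition state; next to these stand an O2-C6 distance of 1.46 Å at the product end of the path and an N1-C5 distance of 1.49 Å. The bond orders are of Wiberg's kind, in the IAO basis and the charges are IAO charges, at B3LYP-D3(BJ)/def2-SVP. The bond order of O2-C6 at the transition state, 0.30, is smaller than that of N1-C5, 0.40. The bonds already present in the partners show a bond order of 1.38 for O2-N9 at the transition state, a bond order of 1.38 for C6-C5 and a bond order of 2.06 for N1-N9. As for progress, O2-C6 has made 34% of its change in bond order, and N1-C5 has made 43% of its change in bond order. On average the two forming bonds stand at 38% of their change in bond order, and this is an early transition state.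

Now the flow of electrons between the partners. The gap from the HOMO of partner B to the LUMO of partner A at B3LYP-D3(BJ)/def2-SVP, 5.1 eV, is smaller than the gap from the HOMO of partner A to the LUMO of partner B at B3LYP-D3(BJ)/def2-SVP, 10.3 eV. Partner B has given up 0.25 e of charge at the transition state, and partner A has taken up 0.25 e of charge at the transition state. On partner B, the calculation has C6 with a charge of -0.02 e at the reactant end of the path beside C6 with a charge of 0.08 e at the transition state. Its neighbour has C5 with a charge of 0.01 e at the reactant end of the path beside C5 with a charge of 0.07 e at the transition state.

Now the energies. Energies are given in electronic energy at PBE0-D3(BJ)/def2-SVP//B3LYP-D3(BJ)/def2-SVP in the gas phase, unless something else is named, and a barrier is counted from the complex of the two partners. The calculation gives a barrier of 29.2 kcal/mol at PBE0-D3(BJ)/def2-SVP//B3LYP-D3(BJ)/def2-SVP in the gas phase, in electronic energy, above the complex of the two partners. Bending the partners into shape has its price: the electronic distortion energy of partner A at B3LYP-D3(BJ)/def2-SVP in the gas phase, 36.7 kcal/mol, is larger than that of partner B, 11.4 kcal/mol. Against that stands an electronic interaction energy of -24.9 kcal/mol between the two distorted partners at the transition state at B3LYP-D3(BJ)/def2-SVP in the gas phase. In the calculation, the step closes with a reaction energy of -8.0 kcal/mol at PBE0-D3(BJ)/def2-SVP//B3LYP-D3(BJ)/def2-SVP in the gas phase, in electronic energy, between the minima at the two ends of the path.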